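In `C[n:4]1[n:7][n:9][c:5](-c2ccc(C(F)F)o2)[n:6]1>>C[N-:4][N+:6]#[C:5]c1ccc(C(F)F)o1.[N:7]#[N:9]`, a methyl group sits on N4 and a furan ring on C5. That furan ring is joined to C5 through the carbon next to its oxygen, and the other carbon next to the oxygen bears a difluoromethyl group. N6, N7 and N9 carry no group; N6 stands between N4 and C5, and N7 and N9 form the adjacent pair on the other side of the ring. The reactant is a neutral tetrazole, a five-membered ring of one carbon and four nitrogen atoms. In this step two of the ring bonds break: C5-N9 breaks and N4-N7 breaks, and the ring opens. N7 and N9 leave the molecule as dinitrogen, with a triple bond between them. The organic product is an open chain in which a triple bond joins C5 and N6, N6 bears a formal positive charge and N4 a formal negative charge.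

The numbers of 48 reactions of our own computing, each, as drawn, a loss of dinitrogen from a 2-substituted tetrazole to a nitrile imine, stand together on a card (a summary in numbers, counted over reactions of one class) of this reaction's class; all of them start from a 2-methyltetrazole whose position 5 bears a furan-2-yl ring with a group at its own position 5. The setting: electronic energy, ωB97M-V/def2-TZVP//B3LYP-D3(BJ)/def2-SVP, the gas phase; a barrier is measured from the minimum at the reactant end of the path. The barriers on the card centre on a median of 51.4 kcal/mol and, for eight of ten, stay between 50.6 kcal/mol and 52.1 kcal/mol. Estimating each member by the median of all the others gives a mean absolute error of 0.5 kcal/mol, and 100% of the members come out within two kcal/mol. Without this reaction in the count the card's median, its estimate, is 51.4 kcal/mol. This reaction's barrier from the calculation itself is 52.0 kcal/mol. This reaction's barrier falls at the upper edge of the span of eight of ten of the card's barriers, within 0.1 kcal/mol of that end. The estimate stands 0.6 kcal/mol too low, which is about as large as the 0.5 kcal/mol that the card errs by on the mean. At the saddle point, for C5-N9 the card's middle eight tenths run from 1.80 Å to 1.81 Å, the card's estimate is 1.81 Å, the calculated length 1.81 Å; for N4-N7 the card's middle eight tenths run from 2.07 Å to 2.13 Å, the card's estimate is 2.10 Å, the calculated length 2.12 Å.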